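Groups at the reacting atoms, read from `O=C(C(F)(F)F)[C:5]#[N+:2][S-:1].CO[C@@H](C)[CH:6]=[O:7]>>CO[C@@H](C)[C@H:6]1[C:5](C(=O)C(F)(F)F)=[N:2][S:1][O:7]1`: C5 carries a trifluoroacetyl group, N2 is bonded to C5 and S1, and C6 carries one hydrogen and a carbon bearing a methoxy group and a methyl group.

The step drawn here, read from left to right, is a 1,3-dipolar cycloaddition of a nitrile sulfide to a carbonyl group.

This way round is one of two ways in which these two partners could add; calculation alone does not settle which way such partners take in an experiment.

Left side, molecule one: `O=C([C:5]#[N+:2][S-:1])C(F)(F)F` is an open chain, with the trifluoroacetyl carbon bonded to C5, C5 triple-bonded to N2, and N2 single-bonded to S1, the end atom. Formal charges: plus on N2, minus on S1. Left side, molecule two: `CO[C@@H](C)[CH:6]=[O:7]` is an aldehyde whose carbonyl group is C6 double-bonded to O7. The carbon next to C6 is a stereocentre, drawn with a defined configuration.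

Right side: `CO[C@@H](C)[C@@H:6]1[O:7][S:1][N:2]=[C:5]1C(=O)C(F)(F)F` is one neutral molecule, built on a five-membered ring of one oxygen, one sulfur, one nitrogen and two carbons. Two bonds form: C5-C6 joins the nitrile carbon to the aldehyde carbon, and S1-O7 joins the sulfur end to the carbonyl oxygen. No bond breaks as drawn. C6-O7 drops to a single bond. C5-N2 goes from triple to double in the drawing, and it is the one double bond in the ring. The formal charges on N2 and S1 are gone. C6 now bears hydrogen, O7, C5 and the side-chain carbon, and it is a new stereocentre with its configuration drawn. C5 bears N2, C6 and the trifluoroacetyl carbon.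

All energies are electronic energies in the gas phase; reaction energies are differences between the separate, relaxed molecules of the two sides; the geometries come from B3LYP-D3(BJ)/def2-SVP and stay the same at both levels.

This step's reaction energy is -23.6 kcal/mol at B3LYP-D3(BJ)/def2-SVP and -24.7 kcal/mol at B3LYP-D3(BJ)/def2-TZVP; that is a shift of -1.1 kcal/mol.

Among the 63 steps counted for this class, the shift has its median at +2.9 kcal/mol; +2.2 kcal/mol to +3.5 kcal/mol holds eight of ten; this step, not one of those counted, lies under that span.

Given a further step of the class, the reaction energy at B3LYP-D3(BJ)/def2-TZVP is estimated as the one at B3LYP-D3(BJ)/def2-SVP plus 2.9 kcal/mol, with a margin of 0.7 kcal/mol (how far that span reaches from its median); such a margin covers the move from one level to the other and says nothing of the error left at the second.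

This step by the rule: -23.6 kcal/mol plus 2.9 kcal/mol comes to -20.7 kcal/mol; at B3LYP-D3(BJ)/def2-TZVP the calculation gives -24.7 kcal/mol, 4.0 kcal/mol away, outside the margin. With the geometries unchanged, a better level, ωB97M-V/def2-TZVP, gives this step a reaction energy of -36.3 kcal/mol.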